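`N#Cc1ccc([C:3]([C:9]2=[C:6]([CH3:1])CCC2)=[O:2])cc1`

Start with the two bonds that have to change: H1-O2 must form and H1-C1 must break. Here is the reaction as drawn, and I want you to read it from left to right with me: `N#Cc1ccc([C:3]([C:9]2=[C:6]([CH3:1])CCC2)=[O:2])cc1>>N#Cc1ccc(/[C:3](=[C:9]2\CCC[C:6]2=[CH2:1])[OH:2])cc1`. Take the left-hand structure. You have a ring of five carbons holding one double bond, C6-C9. C6 carries a methyl group, whose carbon is C1, and H1 is one of the three hydrogens on it. C9 carries the carbonyl carbon C3, with O2 double-bonded to it. C3 also bears a benzene ring with a cyano group in the para position. Now the right-hand structure. The former H1 stands on O2, C1 is a methylene end on C6, and C3 is joined to C9 by a double bond. Go through the other bonds with me: C1-C6 rises to a double bond, C9-C3 rises to a double bond, C6-C9 drops to a single bond, and C3-O2 drops to a single bond. Trace the chain from C1 through C6, C9 and C3 to O2, and you can see H1 leaving one end of it and arriving at the other.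

As drawn, from left to right, this step is a [1,5] sigmatropic shift of hydrogen from a methyl group, cis to the carbonyl group, to the oxygen of an enone or enal, giving a dienol.

Before we walk along the path, you need two conventions. Here the level is B3LYP-D3(BJ)/def2-SVP in the gas phase, energies are told in electronic energy and a barrier is measured from the minimum at the reactant end of the path, save where something else is named. Charges are IAO charges and bond orders are Wiberg bond orders in the IAO basis.

Now keep your eye on H1, and on its two neighbours C1 and O2. Once 8% of the stretch of the path in which the bonds change lies behind, the electronic energy at B3LYP-D3(BJ)/def2-SVP in the gas phase has come to 10.4 kcal/mol above the minimum at the reactant end of the path; H1-O2 measures 1.79 Å (bond order 0.06), H1-C1 measures 1.10 Å (0.86).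

Stay with those same atoms as you move along the path. Where does the transition state lie? The transition state lies at 44% of the stretch of the path in which the bonds change. How far have H1-O2 and H1-C1 come there? Early or late is judged here by the bond orders: on average the two forming and breaking bonds have come 53% of their way at the transition state (early under 40%, late over 60%), which makes it central; the place on the way, in per cent of the stretch, is a second measure. The path has a single stage.

How high does that transition state stand? The calculation gives a 26.8 kcal/mol barrier in electronic energy above the minimum at the reactant end of the path at B3LYP-D3(BJ)/def2-SVP in the gas phase, and right next to it stands a 30.3 kcal/mol barrier in electronic energy above the minimum at the reactant end of the path at ωB97M-V/def2-TZVP//B3LYP-D3(BJ)/def2-SVP in the gas phase.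

Where do H1-C1 and H1-O2 stand further along? Once 97% of the stretch of the path in which the bonds change lies behind, the electronic energy at B3LYP-D3(BJ)/def2-SVP in the gas phase has come to 14.2 kcal/mol above the minimum at the reactant end of the path; H1-O2 measures 0.98 Å (bond order 0.76), H1-C1 measures 1.88 Å (0.07). The path goes on beyond the point at 97% of that stretch: the energy there is still 3.6 kcal/mol above the minimum at the product end of the path. For this step you get a reaction energy that comes to 10.6 kcal/mol in electronic energy between the minima at the two ends of the path at B3LYP-D3(BJ)/def2-SVP in the gas phase.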